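To be made in `[CH2:3]=[N+:6]=[N-:7].CC[C:8]#[C:5]C(=O)OC>>CC[C:8]1=[C:5](C(=O)OC)[N:7]=[N:6][CH2:3]1` are the bonds C3-C8 and N7-C5; no bond has to be broken outright. The step drawn here, read from left to right, is a 1,3-dipolar cycloaddition of a diazo compound to an alkyne. The left side holds two molecules. One is the diazo compound, a chain of three heavy atoms: C3 carries two hydrogens and a double bond to N6, N6 carries the formal positive charge and a double bond to N7, and the terminal atom N7 carries the formal negative charge. The other is an alkyne with an internal triple bond, C8-C5. C8 bears an ethyl group, and C5 bears a methyl ester group, attached through its carbonyl carbon. Neither alkyne carbon bears a hydrogen. The two ends of the diazo chain each meet one alkyne carbon: C3 bonds to the ethyl-bearing C8, and N7 bonds to the ester-bearing C5. On the right side, C3-C8 and N7-C5 close a ring of five atoms, which runs C3, C8, C5, N7, N6 and back to C3. C3-N6 drops to a single bond. C8-C5 drops to a double bond. N6-N7 is drawn as a double bond on both sides, and the drawn product carries no formal charges. N6 receives no new neighbour: it is bonded to C3 and N7 on both sides. C3 keeps its two hydrogens and now stands as a ring methylene between N6 and C8. In the product, the ester group sits on the ring carbon C5, which is bonded to N7, and the ethyl group sits on the ring carbon C8, which is bonded to C3. No bond inside the ethyl group or the ester group changes as drawn. Every atom of the two starting molecules stands in the single product. At the saddle point, the reacting atoms C3, N6, N7, C5 and C8 form a ring of five atoms. Energies are electronic, at B3LYP-D3(BJ)/def2-SVP in the gas phase, counted from the complex of the two partners; how far a bond has come means the share made of its change in Wiberg bond order between the path's two ends. 15.7 kcal/mol is the barrier, -51.4 kcal/mol the reaction energy. The saddle point has C3-C8 at 2.15 Å (bond order 0.35) and N7-C5 at 2.49 Å (bond order 0.18). The 233 steps of its class, computed alike, have a median of 27% for how far the two forming bonds have come at the saddle point, and eight of ten lie between 23% and 30%; here it is 25% on the mean: this step lies inside that span. Cut in two at their median reaction energy, -44.0 kcal/mol, these steps part so: the more downhill half has its saddle points at a median of 25%, the other half at 28%: in this class the bonds have come less far at the saddle points of the more downhill steps; this step is of the more downhill half. Its class beside two others computed alike, in the order of their median reaction energies; each gives that median and the median of how far the bonds have come at the saddle points: this step's own class, 233 steps: -44.0 kcal/mol, 27%; 614 steps of the kind a hetero-Diels-Alder reaction of a diene with a heterodienophile: -15.4 kcal/mol, 43%; 508 steps of the kind a [1,5]-sigmatropic hydrogen shift: -3.4 kcal/mol, 49%. In this step's class the bonds have come within 4 points of the class's median in eight of ten or more of the steps: so much to allow for on a next step of the class; less far the more downhill that next step is.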